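What stands on the reacting atoms as drawn? The azide `N#CC[N:3]=[N+:8]=[N-:9]` has a cyanomethyl group on N3, while N8 and N9 carry no substituent. The alkyne `Fc1cc(F)cc(C[C:4]#[CH:5])c1` ends in C5, which bears a hydrogen. Its other triple-bonded carbon, C4, bears a methylene group linked to a ring with two fluorine atoms. Each partner has one substituted end and one bare end.

Which atoms can meet? Either end of the azide can reach either end of the alkyne. One pairing is drawn as `N#CC[N:3]=[N+:8]=[N-:9].Fc1cc(F)cc(C[C:4]#[CH:5])c1>>N#CC[n:3]1[n:8][n:9][c:4](Cc2cc(F)cc(F)c2)[cH:5]1`: N3-C5 forms and N9-C4 forms, and the substituted carbon ends up at the terminal nitrogen. The other pairing is drawn as `N#CC[N:3]=[N+:8]=[N-:9].Fc1cc(F)cc(C[C:4]#[CH:5])c1>>N#CC[n:3]1[n:8][n:9][cH:5][c:4]1Cc1cc(F)cc(F)c1`: N3-C4 forms and N9-C5 forms, and the substituted carbon ends up at the substituted nitrogen. Both products hold a five-membered ring with three nitrogen atoms. The two paths differ in where the substituted carbon lands, and they are named by it below.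

What would the structures lead one to expect? The forecaster mistook N9 for the nucleophilic end of the azide and N3 for the electrophilic end, though in an azide the substituted nitrogen is the nucleophilic end and the terminal nitrogen the electrophilic one. It reasoned that the benzyl group on C4 would be a weak donor, and that C5 would carry a little more electron density. The forecaster judged that C5 would then be the better partner for N3 and C4 the better partner for N9. That pairing would be the substituted carbon at terminal nitrogen path. The forecaster argued that the other path would set the benzyl group and the cyanomethyl group on adjacent ring atoms, where they would press on each other. The forecaster expected that the two barriers would lie close, and that the substituted carbon at terminal nitrogen path would have the lower one by a small gap.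

Unless something else is named, barriers are counted from the separated molecules and given in electronic energy, in the gas phase, at ωB97M-V/def2-TZVP//B3LYP-D3(BJ)/def2-SVP. On the question of the two barriers, the blind forecast that the substituted carbon at terminal nitrogen path would have the lower barrier does not hold: the barrier in electronic energy above the separated molecules at ωB97M-V/def2-TZVP//B3LYP-D3(BJ)/def2-SVP in the gas phase on the substituted carbon at terminal nitrogen path, 19.3 kcal/mol, is higher than that on the substituted carbon at substituted nitrogen path, 16.5 kcal/mol. The blind forecast of 1.2 kcal/mol for the gap by which the substituted carbon at terminal nitrogen path would lie below the other, both barriers taken in electronic energy above the separated molecules at ωB97M-V/def2-TZVP//B3LYP-D3(BJ)/def2-SVP in the gas phase, came out 4.0 kcal/mol too large. In the calculation, the substituted carbon at substituted nitrogen path is favoured over the substituted carbon at terminal nitrogen path, of the paths computed: the barrier in electronic energy above the separated molecules at ωB97M-V/def2-TZVP//B3LYP-D3(BJ)/def2-SVP in the gas phase of the substituted carbon at substituted nitrogen path lies 2.8 kcal/mol below that of the substituted carbon at terminal nitrogen path.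

What do the two saddle points look like? Bond orders are Wiberg bond orders in the IAO basis, at B3LYP-D3(BJ)/def2-SVP. The transition state is early in both paths. Take the substituted carbon at terminal nitrogen path: N3-C5 has made 22% of its change in bond order at the transition state of the substituted carbon at terminal nitrogen path, and N9-C4 has made 22% of its change in bond order. At the transition state of the substituted carbon at terminal nitrogen path, N3-C5 and N9-C4 are about equally far along. The substituted carbon at substituted nitrogen path has its own pair of values: N3-C4 has made 20% of its change in bond order at the transition state of the substituted carbon at substituted nitrogen path, and N9-C5 has made 25% of its change in bond order.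

Do the two saddle points differ in the mean progress of the forming bonds? The mean share of their change in bond order that the two forming bonds have made at the transition state of the substituted carbon at terminal nitrogen path, 22%, and that at the transition state of the substituted carbon at substituted nitrogen path, 22%, are about the same.

And in the balance between the two forming bonds? The synchronicity at the transition state of the substituted carbon at terminal nitrogen path, 1.00, is larger than that at the transition state of the substituted carbon at substituted nitrogen path, 0.88.

What do the computed products give? The reaction energy in electronic energy between the separate, relaxed molecules of the two sides at ωB97M-V/def2-TZVP//B3LYP-D3(BJ)/def2-SVP in the gas phase on the substituted carbon at terminal nitrogen path, -74.2 kcal/mol, is higher than that on the substituted carbon at substituted nitrogen path, -76.3 kcal/mol.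

And the computed barriers at the level of the geometries? The barrier in electronic energy above the separated molecules at B3LYP-D3(BJ)/def2-SVP in the gas phase on the substituted carbon at terminal nitrogen path, 13.6 kcal/mol, is higher than that on the substituted carbon at substituted nitrogen path, 9.7 kcal/mol.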